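In `CC(=O)c1ccc([C:8](=[O:9])[CH:10]=[C:2]=[O:4])cc1` the carbon C2 bears O4 and is doubly bonded on its other side to C10, a carbon that carries one hydrogen atom. C10 is singly bonded to the carbonyl carbon C8, and C8 bears O9 as its carbonyl oxygen and a benzene ring with an acetyl group at the para position. In `CO[C:6]#[CH:3]` the alkyne carbon C6 bears a methoxy group and the alkyne carbon C3 bears a hydrogen atom. The whole reaction is `CC(=O)c1ccc([C:8](=[O:9])[CH:10]=[C:2]=[O:4])cc1.CO[C:6]#[CH:3]>>CO[c:6]1[c:2](=[O:4])[cH:10][c:8](-c2ccc(C(C)=O)cc2)[o:9][cH:3]1`. As drawn, from left to right, this step is a [4+2] cycloaddition of an alpha-oxoketene with an alkyne to a 4H-pyran-4-one. Four atoms of the oxoketene, O9, C8, C10 and C2, enter the new ring, and the two alkyne carbons supply the other two ring atoms. Two bonds form. The new bond O9-C3 joins the carbonyl oxygen to the alkyne carbon that bears hydrogen, and the new bond C2-C6 joins the ketene carbon to the alkyne carbon that bears the methoxy group. Along the chain of the oxoketene, O9-C8 drops to a single bond, C8-C10 rises to a double bond and C10-C2 drops to a single bond. The alkyne bond C3-C6 drops to a double bond. The acetyl group and the benzene ring take no part in these changes. The product `CO[c:6]1[cH:3][o:9][c:8](-c2ccc(C(C)=O)cc2)[cH:10][c:2]1=[O:4]` has a six-membered ring of O9, C8, C10, C2, C6 and C3, in which O9 is the ring oxygen, C2 carries O4 as a ketone oxygen, and C6 keeps the methoxy group. Both barriers are electronic energies in the gas phase, counted from the separated molecules, on geometries from B3LYP-D3(BJ)/def2-SVP. At M06-2X/def2-TZVP this step's barrier is 26.8 kcal/mol, at ωB97M-V/def2-TZVP 25.2 kcal/mol: a move by -1.6 kcal/mol. For that change the class's median is -0.8 kcal/mol over 47 steps computed alike; eight of ten lie between -1.6 kcal/mol and -0.2 kcal/mol; this step lies at the lower edge of that span. For a next step of this class computed alike: add the class's median to the barrier at M06-2X/def2-TZVP and allow for 0.8 kcal/mol: so near the sum came to the barrier at ωB97M-V/def2-TZVP in eight of ten or more of these steps. For this step too the sum came within the allowance: 26.0 kcal/mol, 0.8 kcal/mol from its barrier at ωB97M-V/def2-TZVP.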